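How high is the barrier of the step below at three levels of theory, and how far apart do those levels place it?

In `c1cncc([S@@+:7]([CH2-:2])[CH2:8][CH3:5])c1` the sulfur S7 carries a formal positive charge and three groups: a pyridine ring, the methylene carbon C2 with the formal negative charge, and an ethyl group. That ethyl group is bonded to S7 through C8, and its terminal carbon C5 holds the hydrogen H5. The step as drawn is `c1cncc([S@@+:7]([CH2-:2])[CH2:8][CH3:5])c1>>c1cncc([S:7][CH3:2])c1.[CH2:8]=[CH2:5]`. H5-C2 forms, H5-C5 breaks, C8-S7 breaks, and C5-C8 rises to a double bond. The sulfide keeps the pyridine ring and S7, and C2 is now a methyl group. The step drawn here, read from left to right, is an alpha',beta elimination of a free sulfonium ylide over five centres, the ylide carbon taking the beta hydrogen, giving an alkene and a sulfide.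

The saddle point and the minima on both sides were optimised at B3LYP-D3(BJ)/def2-SVP in the gas phase; B3LYP-D3(BJ)/def2-TZVP and M06-2X/6-311+G(d,p) are single points on those structures. How high does the saddle point stand above the reactant at the level of its own geometry? What do the two single points give? By how much does each of them stand apart from that first barrier?

What follows is electronic energy at B3LYP-D3(BJ)/def2-SVP in the gas phase, with each barrier counted from the reactant at its lowest located minimum, wherever nothing else is named. Taking the geometry's own level first, the step has a barrier that comes to 12.3 kcal/mol in electronic energy above the reactant at its lowest located minimum at B3LYP-D3(BJ)/def2-SVP in the gas phase. The first single point gives a barrier that comes to 15.8 kcal/mol in electronic energy above the reactant at its lowest located minimum at B3LYP-D3(BJ)/def2-TZVP//B3LYP-D3(BJ)/def2-SVP in the gas phase. From the second single point comes a barrier that comes to 16.9 kcal/mol in electronic energy above the reactant at its lowest located minimum at M06-2X/6-311+G(d,p)//B3LYP-D3(BJ)/def2-SVP in the gas phase.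

The right-hand side of the arrow holds the sulfide `CSc1cccnc1` and the alkene `C=C`. Set against the reactant, these two molecules have a reaction energy that comes to -29.9 kcal/mol in electronic energy between the separate, relaxed molecules of the two sides at B3LYP-D3(BJ)/def2-SVP in the gas phase. The first single point places the same step at a reaction energy that comes to -27.5 kcal/mol in electronic energy between the separate, relaxed molecules of the two sides at B3LYP-D3(BJ)/def2-TZVP//B3LYP-D3(BJ)/def2-SVP in the gas phase. The second single point gives a reaction energy that comes to -31.4 kcal/mol in electronic energy between the separate, relaxed molecules of the two sides at M06-2X/6-311+G(d,p)//B3LYP-D3(BJ)/def2-SVP in the gas phase.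

Now each single point is set beside the barrier at the geometry's own level, in the same order. From B3LYP-D3(BJ)/def2-SVP to B3LYP-D3(BJ)/def2-TZVP//B3LYP-D3(BJ)/def2-SVP the barrier, counted from the reactant at its lowest located minimum, rises by 3.5 kcal/mol; both barriers are in electronic energy in the gas phase. The second single point comes next. From B3LYP-D3(BJ)/def2-SVP to M06-2X/6-311+G(d,p)//B3LYP-D3(BJ)/def2-SVP the barrier, counted from the reactant at its lowest located minimum, rises by 4.6 kcal/mol; both barriers are in electronic energy in the gas phase.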